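In `CO[B:3](OC)[CH2:8][C:6](c1cc(F)cc(F)c1)=[O:2]>>CO[B:3](OC)[O:2][C:6](c1cc(F)cc(F)c1)=[CH2:8]`, the bond to be made is B3-O2 and the bond to be broken is B3-C8. As drawn, from left to right, this step is a 1,3-shift of boron from carbon to oxygen in an alpha-boryl ketone.

In the reactant `CO[B:3]([CH2:8][C:6](=[O:2])c1cc(F)cc(F)c1)OC`, B3 is a three-coordinate boron atom: it bears two methoxy groups, and C8 is its one carbon neighbour. C8 is a methylene carbon with two hydrogen atoms, and it links B3 to the carbonyl carbon C6. C6 is double-bonded to O2 and also bears an aryl ring, a phenyl ring with a fluorine atom at each of the two positions meta to the ring carbon attached to C6. O2 is bonded to C6 alone and stands at the end of the chain of reacting atoms, which runs B3, C8, C6, O2. Two further bonds of that chain change their order: C8-C6 rises to a double bond and C6-O2 drops to a single bond. The two methoxy groups take part in none of these changes, and neither do the aryl ring and its fluorine atoms. Both structures are neutral, with no formal charge on any atom, and the two are isomers. In the product `[CH2:8]=[C:6]([O:2][B:3](OC)OC)c1cc(F)cc(F)c1`, B3 bears three oxygen atoms, O2 links B3 to C6, and C8 is a terminal methylene double-bonded to C6, which keeps the aryl ring.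

Electronic energies in the gas phase, barriers from the reactant at its lowest located minimum; both levels on geometries from B3LYP-D3(BJ)/def2-SVP. Between M06-2X/def2-TZVP and ωB97M-V/def2-TZVP this step's barrier moves by +0.6 kcal/mol: from 26.7 kcal/mol to 27.3 kcal/mol. Eight of ten of the 41 steps of its class computed alike show a move between +0.1 kcal/mol and +1.0 kcal/mol, with a median of +0.5 kcal/mol: this step lies inside that span. The class's median move, +0.5 kcal/mol, is small: what counts on a next step of this class computed alike is the allowance: the barrier at M06-2X/def2-TZVP with the median added came within 0.5 kcal/mol of the barrier at ωB97M-V/def2-TZVP in eight of ten or more of these steps. For this step too the sum came within the allowance: 27.2 kcal/mol, 0.1 kcal/mol from its barrier at ωB97M-V/def2-TZVP; with nothing added the two barriers lie 0.6 kcal/mol apart; this step is itself among the 41 steps counted.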